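The oxazol-2-yl member: `C[C@@H:5](c1ncco1)[OH:9].CC(C)[CH:4]=[O:1]>>C[C:5](c1ncco1)=[O:9].CC(C)[CH2:4][OH:1]`. The 3-furyl member: `C[C@H:5](c1ccoc1)[OH:9].CC(C)[CH:4]=[O:1]>>C[C:5](c1ccoc1)=[O:9].CC(C)[CH2:4][OH:1]`.

Each of the two reactions drawn here, read from left to right, is an uncatalysed transfer of two hydrogens from an alcohol to a carbonyl group.

The oxazol-2-yl member and the 3-furyl member share their reacting atoms, their labels and one reactant. That reactant is isobutyraldehyde, an aldehyde whose carbonyl carbon C4 carries an isopropyl group and a hydrogen and is double-bonded to O1. The other reactant in each is a secondary alcohol: C5 carries a methyl group, the hydrogen H5, the hydroxyl oxygen O9 with its hydrogen H9, and a ring. Two bonds form, H5-C4 and H9-O1, and two break, H5-C5 and O9-H9. C5-O9 rises to a double bond and C4-O1 drops to a single bond. The one group that differs is the ring, which stands directly on C5, the atom whose bond to H5 breaks. The oxazol-2-yl group is a five-membered ring with one nitrogen and one oxygen, joined through the carbon between them. The 3-furyl group is a five-membered ring with a single oxygen, joined through a carbon that is one atom away from that oxygen. Each member gives isobutanol, a primary alcohol in which C4 bears the former H5 and O1 bears the former H9. The second product is a methyl ketone, with the ring of that member on the carbonyl carbon C5.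

A gap is called only where it is larger than 1.0 kcal/mol; either member's barrier starts from the separated molecules; every barrier below is an electronic energy in the gas phase; both levels use one set of geometries, optimised at B3LYP-D3(BJ)/def2-SVP.

The barriers at M06-2X/def2-TZVP are 27.1 kcal/mol for the oxazol-2-yl member and 24.2 kcal/mol for the 3-furyl member; the 3-furyl member's is the lower by 2.9 kcal/mol.

For the oxazol-2-yl member the barrier at ωB97M-V/def2-TZVP is 28.1 kcal/mol, for the 3-furyl member it is 25.1 kcal/mol; the 3-furyl member's is the lower by 3.0 kcal/mol.

The change from M06-2X/def2-TZVP to ωB97M-V/def2-TZVP moves the oxazol-2-yl member's barrier by +1.0 kcal/mol and the 3-furyl member's by +0.9 kcal/mol; the gap between the two, counted as the 3-furyl member's barrier less the oxazol-2-yl member's, changes from -2.9 kcal/mol to -3.0 kcal/mol, by 0.1 kcal/mol.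

Across 250 counted pairs of 226 reactions in this class, the median size of a barrier's move is 1.3 kcal/mol, that of a gap's move 0.2 kcal/mol; 0.3 kcal/mol or less is the move of eight gaps in ten; the order that is called at M06-2X/def2-TZVP, in 124 pairs, stands at ωB97M-V/def2-TZVP in 112, is turned round in none and is too close to call in 12; the count takes in this pair too.

If a further pair of this class is in question, what the gap is at M06-2X/def2-TZVP serves as the estimate at ωB97M-V/def2-TZVP, and eight of ten stay within 0.3 kcal/mol of that; against a gap's 0.2 kcal/mol, a barrier's own median move is 1.3 kcal/mol: twice as much or more; how true either level is lies outside these numbers.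

Worked on this pair: a move of 0.1 kcal/mol, within the allowance of 0.3 kcal/mol; the pair's order holds: the 3-furyl member has the lower barrier at M06-2X/def2-TZVP and at ωB97M-V/def2-TZVP.

How often such an estimate holds was counted on some computed cases of the class; for further cases it may hold less often.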